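Notes to self, starting from what is drawn in `COC(=O)[CH:1]=[N+:7]=[N-:3].CC(=O)[C:5]#[CH:8]>>COC(=O)[C@@H:1]1[N:7]=[N:3][C:5](C(C)=O)=[CH:8]1`. In the diazo compound, C1 carries one hydrogen and a methyl ester group, whose carbonyl carbon is bonded directly to C1. C1 is double-bonded to N7, which bears the formal plus charge, and N7 is double-bonded to the terminal N3, which bears the formal minus charge. In the alkyne, C5 carries an acetyl group, whose carbonyl carbon is bonded directly to C5, and C8, at the other end of the triple bond, carries one hydrogen. So each molecule has a carbonyl carbon attached directly to a reacting carbon. As drawn, from left to right, this step is a 1,3-dipolar cycloaddition of a diazo compound to an alkyne.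

Now the labels, to see which end meets which. C1, the carbon end of the diazo unit, meets C8, the hydrogen-bearing end of the alkyne: C1-C8 forms. N3, the nitrogen end of the diazo unit, meets C5, the acetyl-bearing end of the alkyne: N3-C5 forms. These are the two new bonds, and nothing is marked as breaking outright. C1-N7 drops to a single bond. C8-C5 drops from a triple to a double bond. The bond between the two nitrogens is drawn double on both sides of the arrow, and N7 and N3 lose their formal charges. In the calculation, the transition state has C1, N7, N3, C5 and C8 in a ring of five atoms.

The product is neutral as drawn and holds a new five-membered ring. In it, C1 bears its hydrogen, the ester group, N7 and C8, and is drawn as a stereocentre. C5 bears the acetyl group and N3, and C8 keeps its hydrogen.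

Barriers from the separated molecules, in electronic energy, in the gas phase, on geometries optimised at B3LYP-D3(BJ)/def2-SVP. +3.8 kcal/mol: by so much this step's barrier moves from B3LYP-D3(BJ)/def2-SVP, 10.5 kcal/mol, to ωB97M-V/def2-TZVP, 14.3 kcal/mol. Over 226 steps of the class, computed alike, that change has a median of +3.7 kcal/mol; its middle eight tenths run from +2.8 kcal/mol to +6.4 kcal/mol: this step lies inside that span. What to allow for on a next step of this class computed alike: 2.7 kcal/mol around the barrier at B3LYP-D3(BJ)/def2-SVP with the class's median added, as in eight of ten or more of these steps. On this step itself 10.5 kcal/mol with the median added gives 14.2 kcal/mol, 0.1 kcal/mol from the 14.3 kcal/mol at ωB97M-V/def2-TZVP: within that allowance.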